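Looking at the two structures on the board, the forecaster thought at once of a cycloaddition, one that would close a ring through the two new carbon-carbon bonds. Let us fix the names before we follow that thought: partner A is `[CH2:3]=[CH:8][C:5](=[CH2:2])S(C)(=O)=O`, which bears C2, C3, C5 and C8, and partner B is `O=C/[CH:6]=[CH:9]/Cl`, which bears C6 and C9. In partner A the methylsulfonyl group stands on C5, which is joined to the methylene end C2 on one side and to C8 on the other, and C8 carries the second methylene end, C3. In partner B the aldehyde group hangs on C6 and the chlorine on C9. On the drawing, C3-C9 forms and C2-C6 forms, and the product is a six-membered carbocycle.

For the barrier, the forecaster reasoned that the sulfonyl group would pull electron density out of partner A. It reasoned that partner B would be depleted as well, through its aldehyde group, so that the pairing should be electronically balanced. Such a pairing was expected to cost more than an unbalanced one, and the exo arrangement was expected to add something further. The chlorine on C9, in the forecaster's view, should give some of that back by polarizing the double bond. From this weighing came its guessed barrier.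

For the two new bonds, the forecaster argued that C9 would be the electrophilic end of partner B. It reasoned that C3 should be the nucleophilic end of partner A, since C3 was thought to feel the sulfonyl group less than C2. The forecaster concluded that C3-C9 would be the tighter contact at the saddle point and that C2-C6 would be the wider one. The forecaster judged both distances to lie between mere contact and a finished bond, and it concluded that the transition state would be central.

Now we wipe that side of the board and write up the optimised saddle point. Its reacting atoms make a ring of six in the exo arrangement, with the aldehyde carbonyl s-cis to the C6-C9 double bond, and the vibrational analysis shows a single imaginary frequency of 455i cm-1. We take the bond at the chlorine-bearing carbon to begin with: the geometry has C3-C9 measuring 2.12 Å at the transition state. On this distance, the forecast of 2.15 Å for C3-C9 was 0.03 Å too long, which counts as a hit. The other contact, at the carbon that bears the aldehyde, appears with C2-C6 measuring 2.44 Å. The forecast of 2.45 Å for C2-C6 was 0.01 Å too long, which counts as a hit. For scale we note where these bonds end up, with C3-C9 measuring 1.53 Å at the product end of the path and C2-C6 measuring 1.54 Å.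

What does it cost to get there? A word on conventions is needed here: the level is ωB97M-V/def2-TZVP//B3LYP-D3(BJ)/def2-SVP in the gas phase and the energies are given in electronic energy, unless something else is named; a barrier is counted from the separated molecules. We can split the climb into what each molecule pays and what the pair gets back. In that bookkeeping, the 17.0 kcal/mol of electronic energy to distort partner A, the 12.2 kcal/mol of electronic energy to distort partner B and the electronic interaction energy of -19.9 kcal/mol between them add up to the barrier of 9.3 kcal/mol in electronic energy above the separated molecules at B3LYP-D3(BJ)/def2-SVP in the gas phase. Between the two payments, the electronic distortion energy of partner A at B3LYP-D3(BJ)/def2-SVP in the gas phase, 17.0 kcal/mol, is larger than that of partner B, 12.2 kcal/mol. Next on the board we write down a 16.5 kcal/mol barrier in electronic energy above the separated molecules at ωB97M-V/def2-TZVP//B3LYP-D3(BJ)/def2-SVP in the gas phase. Set against that number, the blind forecast of 21.0 kcal/mol for the barrier in electronic energy above the separated molecules at ωB97M-V/def2-TZVP//B3LYP-D3(BJ)/def2-SVP in the gas phase was 4.5 kcal/mol too high. On the far side of the saddle point the ring lies at a -51.5 kcal/mol reaction energy in electronic energy between the separate, relaxed molecules of the two sides at ωB97M-V/def2-TZVP//B3LYP-D3(BJ)/def2-SVP in the gas phase.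

That leaves the question of where along the way the saddle point stands, and for it we need electron counts as well as distances. Our terms: by bond order is meant the Wiberg bond order in the IAO basis, by charge the IAO charge, at B3LYP-D3(BJ)/def2-SVP. Charge moves between the molecules, and partner A has given up 0.11 e of charge at the transition state. For the new bonds, C3-C9 has made 41% of its change in bond order at the transition state, and C2-C6 has made 28% of its change in bond order. Over both, the two forming bonds have made 34% of their change in bond order on average. The old double bonds of partner A stand with a bond order of 1.46 for C3-C8 and a bond order of 1.55 for C5-C2, and the link between them shows a bond order of 1.34 for C8-C5. As for the position of the transition state, the blind forecast that the transition state would be central does not hold: the saddle point is early.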